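`O=c1o[cH:1][cH:9][cH:8][cH:6]1.C/[CH:5]=[CH:4]\Cl>>C[C@H:5]1[C@@H:1]2OC(=O)[C@@H:6]([CH:8]=[CH:9]2)[C@H:4]1Cl`

`O=c1o[cH:1][cH:9][cH:8][cH:6]1.CC/[CH:4]=[CH:5]\C>>CC[C@@H:4]1[C@H:6]2C(=O)O[C@H:1]([CH:9]=[CH:8]2)[C@@H:5]1C`

Read from left to right, both reactions drawn here are of one class: each is a Diels-Alder reaction of a 2-pyrone with an alkene.

Same in both: the pyrone, a six-membered ring of five carbons and one oxygen, with a carbonyl on a ring carbon next to that oxygen. Its diene runs C1, C9, C8, C6: C1 sits on the ring oxygen and C6 on the carbonyl carbon. The partner in each case is an alkene with C4 double-bonded to C5, and C5 carries a methyl group in both members. Two bonds form and none breaks: C6-C4 forms at one end of the diene, and C1-C5 forms at the other. C4-C5 drops to a single bond, C6-C8 and C9-C1 drop to single bonds, and C8-C9 rises to a double bond. The one change is the group on C4: the chloro member has a chlorine atom there, the ethyl member an ethyl group. That group sits directly on an atom that takes a new bond. Each product is a bridged bicyclic lactone with C1 and C6 as bridgeheads. Three bridges link them: C8-C9, the ring oxygen with the carbonyl carbon, and C4-C5, which carries the methyl group and the varied group.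

At 1.0 kcal/mol or less a gap counts as too close to call; one set of geometries, from B3LYP-D3(BJ)/def2-SVP, serves both kinds of energy, and the harmonic frequencies come from there too; the numbers compared are barriers at B3LYP-D3(BJ)/def2-SVP in the gas phase; a barrier means, for both members, the height above the separated molecules; for the free energies every molecule counts as an ideal gas at 1 atm and 298.15 K; the free energy, unlike the electronic energy, counts that two separate molecules give up free motion to reach one saddle point.

The chloro member comes to a barrier of 18.4 kcal/mol in electronic energy, the ethyl member to one of 16.3 kcal/mol: the ethyl member has the lower barrier, by 2.1 kcal/mol.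

The chloro member's barrier stands at 33.5 kcal/mol and the ethyl member's at 31.8 kcal/mol in free energy; the ethyl member's is the lower by 1.7 kcal/mol.

From electronic energy to free energy the chloro member's barrier moves by +15.1 kcal/mol and the ethyl member's by +15.5 kcal/mol; taken as the ethyl member's barrier less the chloro member's, the gap is -2.1 kcal/mol in electronic energy and -1.7 kcal/mol in free energy, a move of 0.4 kcal/mol.

Over 183 counted pairs, made of 132 reactions of this class, a barrier's move has a median size of 15.0 kcal/mol, a gap's move one of 0.4 kcal/mol, and eight of ten gaps move by no more than 0.7 kcal/mol; where the gap is called in electronic energy, in 132 pairs, the order holds in free energy in 119, turns in 1 and is too close to call in 12; the count takes in this pair too.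

As for a further pair of this class, the gap in free energy is estimated as the gap in electronic energy, plus or minus 0.7 kcal/mol in eight cases of ten; a barrier by itself moves by 15.0 kcal/mol in the median, at least twice as far as a gap (0.4 kcal/mol); the 0.7 kcal/mol comes from the spread of the gaps' moves and says nothing of the error of the harmonic treatment.

Worked on this pair: a move of 0.4 kcal/mol, within the allowance of 0.7 kcal/mol; the ethyl member has the lower barrier in electronic energy and in free energy alike: the order holds.

How often such an estimate holds was counted on some computed cases of the class; for further cases it may hold less often.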